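Two bonds have to be made and one broken in `c1ccc(CC[C:2]#[CH:6])cc1.C[BH:3]C>>C[B:3](C)[C:2](CCc1ccccc1)=[CH2:6]`: C2-B3 and C6-H3 form, and B3-H3 breaks. As drawn, from left to right, this step is a hydroboration of an alkyne by a free monomeric borane, boron and hydrogen adding to one side over four centres. The alkyne `[CH:6]#[C:2]CCc1ccccc1` is a benzene ring carrying a chain of two methylene groups, and that chain ends in the carbon-carbon triple bond C2-C6. C6 is the terminal carbon and bears one hydrogen; C2 is the internal carbon and bears the chain. The borane `C[BH:3]C` is dimethylborane: B3 bears two methyl groups and H3, has three neighbours and carries no formal charge. The product `[CH2:6]=[C:2](CCc1ccccc1)[B:3](C)C` is a single molecule, an alkenylborane. B3 stands on C2, and the former H3 stands on C6. C6 is now a terminal methylene group with two hydrogens, one of them the former H3, and C2 bears no hydrogen. C2-C6, drawn triple in the alkyne, is drawn double in the product. In the new molecule B3 has three neighbours, with C2 in the place of H3, and the drawing gives it no formal charge. The left side of the drawing holds two separate molecules, and the right side holds one, in which the chain and the boron atom are joined through C2. Energies, geometries and harmonic frequencies alike come from B3LYP-D3(BJ)/def2-SVP, gas phase; for both reaction energies the reactant side's energy is taken off the product side's: a difference between the separate, relaxed molecules of the two sides; in this class two molecules become one; 298.15 K, every species an ideal gas at 1 atm. In electronic energy the reaction energy is -51.7 kcal/mol, in free energy -36.3 kcal/mol: this step's correction comes to +15.4 kcal/mol. By itself the entropy term is +11.5 kcal/mol: of two molecules' translation and rotation only one molecule's is left in the product; zero-point energy and thermal enthalpy make up the other +3.9 kcal/mol of the correction. Over 22,021 computed steps of every class in which two molecules become one (up to 28 non-hydrogen atoms), the corrections centre on a median of +18.1 kcal/mol, with four in five between +16.1 kcal/mol and +19.7 kcal/mol; where no class is known, add 18.1 kcal/mol to the electronic reaction energy and keep a margin of 2.0 kcal/mol. That count is mostly of cycloadditions, though, and a whole class of any kind can lie outside its margin, often at about 15 kcal/mol. For the 104 steps counted in this class alone the correction has a median of +15.4 kcal/mol and spans +13.8 kcal/mol to +16.6 kcal/mol in four cases of five; the step told here stands inside that range. The finer rule puts the reaction energy in free energy of a further step of the class at its electronic reaction energy plus 15.4 kcal/mol, margin 1.6 kcal/mol, that range's farthest reach from its median; both margins are on the correction between the two kinds of energy, neither on the level's own error. Worked on this step, the rule by the count of molecules gives -33.6 kcal/mol; computed: -36.3 kcal/mol; 2.7 kcal/mol apart, outside the count's margin of 2.0 kcal/mol. The class's rule on this step: -51.7 kcal/mol plus 15.4 kcal/mol gives -36.3 kcal/mol, which is the computed value to the tenth; of the two the class's rule lands nearer.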